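`CS/[CH:3]=[CH:7]/[CH:9]=[CH2:4].c1cc(C[CH:1]=[O:5])ccn1`

On C3, one end of the diene `[CH2:4]=[CH:9]/[CH:7]=[CH:3]/SC`, sits a methylthio group; the other end, C4, is a bare methylene end. The aldehyde `[O:5]=[CH:1]Cc1ccncc1` carries on its carbonyl carbon C1 a methylene group bonded to a pyridine ring, and O5 is the carbonyl oxygen. The step as drawn is `CS/[CH:3]=[CH:7]/[CH:9]=[CH2:4].c1cc(C[CH:1]=[O:5])ccn1>>CS[C@@H:3]1[CH:7]=[CH:9][CH2:4][O:5][C@@H:1]1Cc1ccncc1`. The step drawn here, read from left to right, is a hetero-Diels-Alder reaction of a diene with a heterodienophile. C3-C1 forms, C4-O5 forms, and a six-membered ring closes. C7-C9 rises to a double bond. C3-C7 drops to a single bond, C9-C4 drops to a single bond, and C1-O5 drops to a single bond.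

How high is the climb, and how far down does the step lead? The forecaster reasoned that a strong and polar carbonyl pi bond and a moderate orbital match to a neutral diene would make this climb harder than an all-carbon cycloaddition with an activated alkene. It expected the reaction to be only moderately downhill, because two sigma bonds would replace two pi bonds, among them the strong carbonyl pi bond.

What follows is electronic energy at ωB97M-V/def2-TZVP on geometries from B3LYP-D3(BJ)/def2-SVP in the gas phase, with each barrier counted from the separated molecules, wherever nothing else is named. The calculation arrives at a barrier of 23.7 kcal/mol in electronic energy above the separated molecules at ωB97M-V/def2-TZVP//B3LYP-D3(BJ)/def2-SVP in the gas phase. The blind forecast of 25.0 kcal/mol for the barrier in electronic energy above the separated molecules at ωB97M-V/def2-TZVP//B3LYP-D3(BJ)/def2-SVP in the gas phase lies 1.3 kcal/mol over the calculated value and counts as a hit.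

Now the kinds of energy. Next in line comes a barrier of 26.4 kcal/mol in electronic energy with zero-point energy above the separated molecules at ωB97M-V/def2-TZVP//B3LYP-D3(BJ)/def2-SVP in the gas phase. The enthalpy of activation is the heat content of the saddle point minus that of the starting molecules, with vibrational and thermal terms included. For this step it comes to a barrier of 25.1 kcal/mol in enthalpy above the separated molecules at ωB97M-V/def2-TZVP//B3LYP-D3(BJ)/def2-SVP in the gas phase. Free energy enters with a barrier of 41.4 kcal/mol in free energy (harmonic, 1 atm) above the separated molecules at ωB97M-V/def2-TZVP//B3LYP-D3(BJ)/def2-SVP in the gas phase. A separate treatment of the low modes brings a barrier of 41.8 kcal/mol in free energy (low modes after Grimme, 1 atm) above the separated molecules at ωB97M-V/def2-TZVP//B3LYP-D3(BJ)/def2-SVP in the gas phase. A change of standard state yields a barrier of 39.5 kcal/mol in free energy (harmonic, 1 M) above the separated molecules at ωB97M-V/def2-TZVP//B3LYP-D3(BJ)/def2-SVP in the gas phase, and with the low modes treated as before, a barrier of 39.9 kcal/mol in free energy (low modes after Grimme, 1 M) above the separated molecules at ωB97M-V/def2-TZVP//B3LYP-D3(BJ)/def2-SVP in the gas phase.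

From where is the climb counted? A second starting point brings a barrier of 29.9 kcal/mol in electronic energy above the complex of the two partners at ωB97M-V/def2-TZVP//B3LYP-D3(BJ)/def2-SVP in the gas phase. The same saddle point also stands at a barrier of 33.7 kcal/mol in free energy (harmonic, 1 atm) above the complex of the two partners at ωB97M-V/def2-TZVP//B3LYP-D3(BJ)/def2-SVP in the gas phase, and at a barrier of 33.3 kcal/mol in free energy (low modes after Grimme, 1 atm) above the complex of the two partners at ωB97M-V/def2-TZVP//B3LYP-D3(BJ)/def2-SVP in the gas phase. How far apart do the two zeros lie? Counted from the complex of the two partners the barrier in electronic energy at B3LYP-D3(BJ)/def2-SVP in the gas phase is 8.7 kcal/mol higher than counted from the separated molecules. One caution: in a basis of this size each partner borrows the other's basis functions once the two are close, which lowers the complex and the transition state by a few kcal/mol against the separated molecules (basis-set superposition).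

Where the step leads comes next. The step has a -28.9 kcal/mol reaction energy in electronic energy between the separate, relaxed molecules of the two sides at ωB97M-V/def2-TZVP//B3LYP-D3(BJ)/def2-SVP in the gas phase. The blind forecast of -15.0 kcal/mol for the reaction energy in electronic energy between the separate, relaxed molecules of the two sides at ωB97M-V/def2-TZVP//B3LYP-D3(BJ)/def2-SVP in the gas phase lies 13.9 kcal/mol over the calculated value. The path has a -16.2 kcal/mol reaction energy in electronic energy between the minima at the two ends of the path at ωB97M-V/def2-TZVP//B3LYP-D3(BJ)/def2-SVP in the gas phase. The geometry level has a -13.7 kcal/mol reaction energy in electronic energy between the minima at the two ends of the path at B3LYP-D3(BJ)/def2-SVP in the gas phase.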